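`C#[C:1][CH2:9][C:6](C)(C)[C:2](C)=O`

A quaternary carbon, C6, carrying two methyl groups, stands between the carbonyl carbon C2 and the methylene carbon C9 in the reactant of this step, `C#[C:1][CH2:9][C:6](C)(C)[C:2](C)=O>>C[C:6](C)=[CH2:9].C#[C:1][C:2](C)=O`. Its class: steps of two public data sets, computed anew, in which bonds between the same elements form, break and change their order in the same pattern. The reactant is an open-chain ketone. C2 bears a methyl group and the carbonyl oxygen, and its third neighbour is C6. C9 carries two hydrogens and links C6 to C1, the inner carbon of a terminal alkyne. C1 bears no hydrogen; the outer alkyne carbon bears one. The labelled atoms thus run along the chain as C2, C6, C9, C1, with the carbonyl group at one end and the alkyne unit at the other. Two bonds break in this step: C6-C2, between the quaternary carbon and the carbonyl carbon, and C9-C1, between the methylene carbon and the alkyne. At the saddle point the reacting atoms C1, C2, C6 and C9 form a ring of four atoms. Every hydrogen stays on the carbon that bears it in the reactant, and the carbon-oxygen double bond and the alkyne triple bond are drawn on both sides of the reaction. Two molecules leave the step. In the alkene, isobutene, C6-C9 rises to a double bond, with two methyl groups on C6 and two hydrogens on C9. In the alkynyl ketone, the new bond C2-C1 joins the carbonyl carbon directly to the alkyne. On geometries from B3LYP-D3(BJ)/def2-SVP throughout: electronic energies in the gas phase, with barriers from the minimum at the reactant end of the path. At B3LYP/def2-SVP this step's barrier is 86.9 kcal/mol, at B3LYP-D3(BJ)/def2-SVP 87.1 kcal/mol: a move by +0.2 kcal/mol. Over 413 steps of the class, computed alike, that change has a median of -0.5 kcal/mol; its middle eight tenths run from -1.3 kcal/mol to +0.1 kcal/mol: this step lies over the upper end of that span. The class's median move, -0.5 kcal/mol, is small: what counts on a next step of this class computed alike is the allowance: the barrier at B3LYP/def2-SVP with the median added came within 0.8 kcal/mol of the barrier at B3LYP-D3(BJ)/def2-SVP in eight of ten or more of these steps. For this step too the sum came within the allowance: 86.4 kcal/mol, 0.7 kcal/mol from its barrier at B3LYP-D3(BJ)/def2-SVP; that allowance is the span's longer side: a step can lie beyond the nearer end of the span and within the allowance; without the median added the miss is 0.2 kcal/mol; this step is itself among the 413 steps counted.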